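`[c:2]1([cH:5]ccc([c:3]1[C:7]#N)NC(=O)c1nc2CCNCc2s1)-[c:9]1[c:8](ccc[c:10]1[F:4])[F:1]`

A cyano group on one ring and a fluorine on each flank of the other ring sit beside the bond C2-C9 in this amide: `[c:2]1([cH:5]ccc([c:3]1[C:7]#N)NC(=O)c1nc2CCNCc2s1)-[c:9]1[c:8](ccc[c:10]1[F:4])[F:1]`

No bond forms or breaks: this is the passage of two linked aromatic rings through a common plane. Of the four atoms beside the axis, C3 bears a cyano group, C5 bears a hydrogen, C10 bears a fluorine and C8 bears a fluorine. The amide nitrogen sits on the ring carbon beside C3 and leads through the carbonyl to a thiazole, which is fused to a six-membered ring holding a secondary amine. Going through the plane brings C3 past C8 and C5 past C10. The energies and geometries rest on the neural network potential OrbMol v2. The forecast came first, drawn from the structure and the motion alone, with no computed figure in view.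

The forecaster began from the flat form, which forced both edges into contact at once. It judged the meeting of H5 with F4 a mild clash, perhaps even slightly favourable electrostatically, as that hydrogen was somewhat acidic, and it let the press of the nitrile carbon C7 against F1 dominate the barrier. Fluorine was small and the nitrile slim, yet C7 sat rigidly in the ring plane, the amide on the neighbouring ring carbon buttressed the cyano group against leaning away from F1, and the partly negative F1 lay near the electron-rich nitrile pi cloud. The forecaster expected the transition state to relieve this strain by splaying the bond angles at C2 and C9 and by twisting slightly out of true planarity, which kept its estimate moderate. With a cyano group and fluorines flanking the axis, it placed the barrier well above a bare biaryl and far below a locked atropisomer. For the start it pictured ring planes strongly twisted but short of perpendicular, as some conjugation survived, fluorine was small and the electron-poor cyano ring still favoured some overlap.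

The calculation then took up the same motion. The potential mimics ωB97M-V/def2-TZVPD. Its geometries come first in this account. The angle between the two ring planes moves from about 65° through 0° at the transition state to about 65°. The dihedral angle C3-C2-C9-C10 is 180° in the transition state. The guess that the transition state would twist slightly out of planarity did not hold. The guess for the twist at the start, 60°, lay about 5° too narrow. At the centre of the path, the framework answers in its bond and its angle. C2-C9 measures 1.52 Å at the transition state, against 1.48 Å at the start and 1.48 Å at the end, and the angle C2-C9-C10 reads 124° in the transition state, against 122° at the start and 122° at the end. The contacts at the edges complete the picture. Where C3 passes C8, the nearest approach is C7···F1 at 2.33 Å. On the edge where C5 faces C10, the closest contact at the transition state is H5···F4 at 1.86 Å.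

The energies remain. Barriers start from the starting form, as gas-phase electronic energy, unless said otherwise. The path crosses a saddle point 19.6 kcal/mol above the start in electronic energy, and the same crossing carries a free energy barrier of 20.5 kcal/mol at 298 K (low modes treated after Grimme). The barrier belongs to a single starting conformer. The forecast of 12.5 kcal/mol for the barrier in electronic energy proved 7.1 kcal/mol too low. The end minus the start comes to 0.1 kcal/mol in electronic energy, and the two count as level. The free energy of the step at 298 K comes to 0.0 kcal/mol. A turn in the opposite sense is equivalent in the drawing, as one ring is symmetric about the axis, and was not computed.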